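In the drawing of this step, a methyl group and an ethyl group sit on one nitrogen, and the nitrogen next to it carries neither: `[H]/[N:5]=[N:4]/[N:3](C)[CH2:9]C>>[H]/[N:5]=[N+:4](/[N-:3]C)[CH2:9]C`. By its class are meant the steps of two public data sets, computed anew, that share its pattern of bonds formed, broken and changed in order between the same elements.

What is the starting molecule? In `[H]/[N:5]=[N:4]/[N:3](C)[CH2:9]C`, three nitrogens form an open chain. N5 at one end carries a hydrogen and is joined by a double bond to N4. N4, the middle nitrogen, bears no carbon group: its only neighbours are N5 and N3. N3 at the other end is a neutral nitrogen with three single bonds, one to N4, one to a methyl group, and one to C9. C9 is the methylene carbon of the ethyl group, and it carries two hydrogens and a methyl group of its own. The molecule has no formal charges.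

Which bonds change? One bond forms and one breaks, and they share C9. C9-N3 breaks. C9-N4 forms. The ethyl group is thus handed from N3 to the neighbouring nitrogen of the chain, and it stays whole, with C9 as its point of attachment on both sides. One molecule stands on each side of the arrow, and the two are isomers.

What stays as drawn? N4-N5 is drawn as a double bond on both sides, and the hydrogen on N5 and the methyl group on N3 keep their places.

What is new in the product? In `[H]/[N:5]=[N+:4](/[N-:3]C)[CH2:9]C`, N4 bears the ethyl group and a formal positive charge. N3 now has the methyl group as its one carbon substituent, and it bears a formal negative charge.

Barriers from the minimum at the reactant end of the path, in electronic energy, in the gas phase, on geometries optimised at B3LYP-D3(BJ)/def2-SVP.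

Between M06-2X/def2-TZVP and ωB97M-V/def2-TZVP this step's barrier moves by -0.8 kcal/mol: from 75.7 kcal/mol to 74.9 kcal/mol. In its class, 59 steps computed alike, the same change comes to -0.1 kcal/mol in the median and to between -1.8 kcal/mol and +0.6 kcal/mol in eight of ten: this step lies inside that span. Between M06-2X/def2-TZVP and ωB97M-V/def2-TZVP the class's median move is small, -0.1 kcal/mol: on a next step of this class computed alike it is the allowance that counts: 1.7 kcal/mol around the barrier at M06-2X/def2-TZVP with the median added, as in eight of ten or more of these steps. For this step too the sum came within the allowance: 75.6 kcal/mol, 0.7 kcal/mol from its barrier at ωB97M-V/def2-TZVP; taken as it is, the barrier at M06-2X/def2-TZVP misses that at ωB97M-V/def2-TZVP by 0.8 kcal/mol; this step is itself among the 59 steps counted.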